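The bonds to be made in `CO[c:4]1o[cH:6][cH:7][cH:2]1.Fc1cc(F)cc([CH:5]=[O:8])c1>>CO[C@@:4]12O[C@@H:6]([CH:7]=[CH:2]1)[C@H:5](c1cc(F)cc(F)c1)[O:8]2` are C6-C5 and C4-O8. The step drawn here, read from left to right, is a hetero-Diels-Alder reaction of a diene with a heterodienophile. C4 carries the methoxy group and, with C6, flanks the oxygen of the five-membered ring, while C5 is the aldehyde carbon, bearing the difluorophenyl ring. No connection between atoms is broken in the drawing. C5-O8 drops to a single bond, C2-C4 drops to a single bond, C6-C7 drops to a single bond, and C7-C2 rises to a double bond. In the product the old ring oxygen still joins C4 and C6, and the chain of C5 and O8 spans the same two carbons. The saddle point and the minima on both sides were optimised at B3LYP-D3(BJ)/def2-SVP in the gas phase. At that saddle point the reacting atoms form a ring of six atoms, and the transition state is exo. Every other level below is a single point on those optimised structures. How high does the barrier stand, what is the reaction energy, and how far do these numbers differ from one level to another?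

Unless something else is named, an energy here is an electronic energy at B3LYP-D3(BJ)/def2-SVP in the gas phase and a barrier is counted from the separated molecules. For the level of the optimisation, the calculation gives a barrier of 14.2 kcal/mol at B3LYP-D3(BJ)/def2-SVP in the gas phase, in electronic energy, above the separated molecules. The step itself carries a 1.1 kcal/mol reaction energy at B3LYP-D3(BJ)/def2-SVP in the gas phase, in electronic energy, between the separate, relaxed molecules of the two sides.

What comes of a new basis set alone? One level keeps the functional of the optimisation and changes the basis set. There the computed value is a barrier of 12.8 kcal/mol at B3LYP-D3(BJ)/6-31G(d)//B3LYP-D3(BJ)/def2-SVP in the gas phase, in electronic energy, above the separated molecules, and the step carries a -0.9 kcal/mol reaction energy at B3LYP-D3(BJ)/6-31G(d)//B3LYP-D3(BJ)/def2-SVP in the gas phase, in electronic energy, between the separate, relaxed molecules of the two sides. Going from B3LYP-D3(BJ)/def2-SVP to B3LYP-D3(BJ)/6-31G(d)//B3LYP-D3(BJ)/def2-SVP, in electronic energy in the gas phase, lowers the barrier, counted from the separated molecules, by 1.4 kcal/mol.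

A second single point keeps the basis set of the optimisation. It yields a barrier of 22.3 kcal/mol at B3LYP/def2-SVP//B3LYP-D3(BJ)/def2-SVP in the gas phase, in electronic energy, above the separated molecules, beside a 9.0 kcal/mol reaction energy at B3LYP/def2-SVP//B3LYP-D3(BJ)/def2-SVP in the gas phase, in electronic energy, between the separate, relaxed molecules of the two sides. Going from B3LYP-D3(BJ)/def2-SVP to B3LYP/def2-SVP//B3LYP-D3(BJ)/def2-SVP, in electronic energy in the gas phase, raises the barrier, counted from the separated molecules, by 8.1 kcal/mol.

Two further levels differ from the optimisation in functional and basis set at once. One of them yields a barrier of 14.7 kcal/mol at M06-2X/6-311+G(d,p)//B3LYP-D3(BJ)/def2-SVP in the gas phase, in electronic energy, above the separated molecules, and for the step it yields a -4.1 kcal/mol reaction energy at M06-2X/6-311+G(d,p)//B3LYP-D3(BJ)/def2-SVP in the gas phase, in electronic energy, between the separate, relaxed molecules of the two sides. Going from B3LYP-D3(BJ)/def2-SVP to M06-2X/6-311+G(d,p)//B3LYP-D3(BJ)/def2-SVP, in electronic energy in the gas phase, moves the barrier, counted from the separated molecules, by 0.5 kcal/mol: the two values count as about the same. The other yields a barrier of 18.2 kcal/mol at ωB97X-D/def2-TZVP//B3LYP-D3(BJ)/def2-SVP in the gas phase, in electronic energy, above the separated molecules, and for the step it yields a 0.3 kcal/mol reaction energy at ωB97X-D/def2-TZVP//B3LYP-D3(BJ)/def2-SVP in the gas phase, in electronic energy, between the separate, relaxed molecules of the two sides. Going from B3LYP-D3(BJ)/def2-SVP to ωB97X-D/def2-TZVP//B3LYP-D3(BJ)/def2-SVP, in electronic energy in the gas phase, raises the barrier, counted from the separated molecules, by 4.0 kcal/mol. Outside that comparison, ωB97M-V/def2-TZVP, which benchmarks usually find more accurate, gives this step a barrier of 14.8 kcal/mol and a reaction energy of -4.7 kcal/mol on the same geometries. In electronic energy the step is therefore downhill, not uphill.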